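Exam question: for the step `C[C:1]#[N+:7][C-:3](c1cccnc1)[CH:2]=[CH2:8]>>C[C:1]1=[N:7][C:3](c2cccnc2)=[CH:2][CH2:8]1`, follow the reaction along its path and state which bonds change, where the transition state lies and how high the barrier is.

Answer. Start with the groups on the reacting atoms as drawn. C1 carries a methyl group and is joined to N7 by a triple bond, and N7 bears the formal positive charge. C3, on the other side of N7, bears the formal negative charge and two substituents: a pyridine ring, attached through the ring carbon next but one to the ring nitrogen, and a vinyl group made of C2 and C8. C2 carries one hydrogen, and C8 is the methylene end of the vinyl group. The atoms C1, N7, C3, C2 and C8 thus form an open chain, with the methyl-bearing carbon at one end and the methylene end at the other.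

On the right of the arrow the formal charges are gone. The product holds a five-membered ring with one nitrogen atom in it. The methyl group stays on C1 and the pyridine ring stays on C3. The one bond drawn as new is C1-C8, so the two ends of the chain are joined. C2-C8 drops to a single bond and C3-C2 rises to a double bond. C1-N7 is drawn triple on the left and double on the right.

As drawn, from left to right, this step is a 1,5-electrocyclisation of a C-vinyl nitrile ylide.

The drawing leaves open the energy along the way and the place of the transition state. The level is B3LYP-D3(BJ)/def2-SVP in the gas phase and the energies are given in electronic energy, unless something else is named; a barrier is counted from the minimum at the reactant end of the path. The bond orders are of Wiberg's kind, in the IAO basis and the charges are IAO charges.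

The atoms to look at on the path are C1 and C8, the two ends of the chain. In the calculation, at 1% of the stretch of the path in which the bonds change the electronic energy at B3LYP-D3(BJ)/def2-SVP in the gas phase is 7.3 kcal/mol above the minimum at the reactant end of the path, with C1-C8 at 2.77 Å (bond order 0.13).

Where does the transition state lie? The transition state comes at 32% of the stretch of the path in which the bonds change. How far has the bond change come there? Judged by how far the bond change has come at the transition state, 25% (under 40% early, over 60% late), the transition state is early; the per cent of the stretch says where it lies on the way, which is another measure. How high is the barrier? The calculation gives a barrier in electronic energy above the minimum at the reactant end of the path at B3LYP-D3(BJ)/def2-SVP in the gas phase that comes to 11.5 kcal/mol and a barrier in electronic energy above the minimum at the reactant end of the path at ωB97M-V/def2-TZVP//B3LYP-D3(BJ)/def2-SVP in the gas phase that comes to 8.7 kcal/mol.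

Where along the stretch does C1-C8 reach the middle of its change? C1-C8 reaches half of its change at 51% of the stretch of the path in which the bonds change. The path has a single stage.

C1-C8 is again the bond to look at. On the computed path, at 95% of the stretch of the path in which the bonds change the electronic energy at B3LYP-D3(BJ)/def2-SVP in the gas phase is 28.3 kcal/mol below the minimum at the reactant end of the path, with C1-C8 at 1.70 Å (bond order 0.94). At 95% of that stretch the path is not yet at its end: the energy there lies 14.4 kcal/mol above the minimum at the product end of the path. The step comes out with a -42.7 kcal/mol reaction energy in electronic energy between the minima at the two ends of the path at B3LYP-D3(BJ)/def2-SVP in the gas phase. On the same geometries the more reliable ωB97M-V/def2-TZVP gives this step a reaction energy of -52.4 kcal/mol.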